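The bonds to be made and broken are read off the reaction as drawn: `C[c:11]1[n:3][cH:7][cH:2][n:9][n:1]1.COC(=O)[C:6](OC(C)=O)=[CH2:5]>>COC(=O)[C@:6]1(OC(C)=O)[C@:11]2(C)[N:3]=[CH:7][C@@H:2]([N:9]=[N:1]2)[CH2:5]1`. Two new bonds form, C11-C6 and C2-C5, and no connection between atoms disappears; each remaining change is a change of bond order. The ring compound is `C[c:11]1[n:3][cH:7][cH:2][n:9][n:1]1`, a six-membered ring that runs C11, N3, C7, C2, N9, N1 and back to C11. C11 bears the methyl group and stands between N1 and N3, while C7 and C2 each bear one hydrogen. C11 and C2 stand opposite each other across this ring, and these two carbons are its reacting ends. The alkene is `COC(=O)[C:6](OC(C)=O)=[CH2:5]`: C5 is a methylene end, and C6 carries the acetoxy group and the methyl ester group. Read from the labels, C6, the carbon with both substituents, goes to C11, the carbon with the methyl group, and the methylene end C5 goes to C2.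

At the alkene, C6-C5 drops to a single bond. In the ring, C11-N1, C11-N3, N9-C2 and C7-C2 each drop to a single bond, N1-N9 rises to a double bond and N3-C7 rises to a double bond. The product is `COC(=O)[C@:6]1(OC(C)=O)[C@:11]2(C)[N:3]=[CH:7][C@@H:2]([N:9]=[N:1]2)[CH2:5]1`, a bicycle with C11 and C2 as bridgeheads. Three bridges of two atoms each link them: N1 and N9, N3 and C7, C6 and C5. C11 now carries four single bonds, to the methyl carbon, N1, N3 and C6; C2 carries bonds to N9, C7, C5 and hydrogen. Both new bonds belong to the same step, and at its saddle point the carbonyl group of the methyl ester is s-cis to the alkene bond C6-C5.

Each number in a solvent rests on single points at the gas-phase geometries, in electronic energy at B3LYP-D3(BJ)/def2-SVP, and is set against the gas phase; the barrier is counted from the complex of the two partners; up to 0.5 kcal/mol counts as about the same. For the addition of C6 and C5 across C11 and C2, the calculation finds a barrier of 26.0 kcal/mol in the gas phase. For acetonitrile, the conductor-like model lowers the barrier by 0.9 kcal/mol; SMD lowers it by 0.7 kcal/mol. For toluene, the conductor-like model lowers the barrier by 0.6 kcal/mol; SMD leaves it unchanged to the tenth of a kcal/mol: the second counts as about the same as in the gas phase. Acetonitrile and toluene leave the barrier about where the other does, 0.3 kcal/mol apart, both in the conductor-like model. By charge is meant the IAO charge. The labelled atoms are the ring atoms C11, N3, C7, C2, N9 and N1 and the alkene carbons C6 and C5, and the bonds that change at them are the new C11-C6 and C2-C5, the ring bonds C11-N1, C11-N3, N9-C2, C7-C2, N1-N9 and N3-C7, and the alkene bond C6-C5. Signs aside, the labelled atoms bear 0.11 e less charge at the transition state than at the reactant end of the path. In every 100 steps computed alike whose labelled atoms bear over 0.10 e less charge, signs aside, at the transition state, acetonitrile in the conductor-like model lowers the barrier in 30, raises it in 35 and leaves it about the same in 35: this step belongs to the 30 with the lower barrier; in SMD acetonitrile lowers this step's barrier.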